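Look at the two molecules as drawn. In the diene `C[C:2](=[CH2:3])[C:4](F)=[CH2:5]` a methyl group sits on C2 and a fluorine on C4, and C3 and C5 are the bare methylene ends. In the aldehyde `CCOC[CH:6]=[O:8]` the carbonyl carbon C6 carries an ethoxymethyl chain and is double-bonded to O8. Here is the step: `C[C:2](=[CH2:3])[C:4](F)=[CH2:5].CCOC[CH:6]=[O:8]>>CCOC[C@@H:6]1[CH2:5][C:4](F)=[C:2](C)[CH2:3][O:8]1`.

The step drawn here, read from left to right, is a hetero-Diels-Alder reaction of a diene with a heterodienophile.

What has to change? C5-C6 forms and C3-O8 forms. C4-C2 rises to a double bond, and C5-C4, C2-C3 and C6-O8 each drop to a single bond. The product `CCOC[C@@H]1CC(F)=C(C)CO1` has a six-membered ring.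

How hard should that be? The forecaster judged that the ethoxymethyl chain would make the aldehyde only a marginally better acceptor than a plain alkyl aldehyde. It expected an uncatalysed carbonyl cycloaddition with a poorly matched orbital gap to be harder than an all-carbon case. The forecaster reasoned that trading a carbon-oxygen pi bond and a carbon-carbon pi bond for two sigma bonds should be clearly downhill. It expected less energy to come out than in an all-carbon cycloaddition, since it judged the carbon-oxygen pi bond strong and the new sigma bond only moderately stronger.

Now you need a convention. The setting, unless another is named: electronic energy, ωB97M-V/def2-TZVP//B3LYP-D3(BJ)/def2-SVP, the gas phase, with a barrier measured from the separated molecules.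

The calculation gives the saddle point a barrier of 23.1 kcal/mol at ωB97M-V/def2-TZVP//B3LYP-D3(BJ)/def2-SVP in the gas phase, in electronic energy, above the separated molecules. The blind forecast of 27.0 kcal/mol for the barrier in electronic energy above the separated molecules at ωB97M-V/def2-TZVP//B3LYP-D3(BJ)/def2-SVP in the gas phase turned out 3.9 kcal/mol too high.

Where do you start counting? The separated molecules are one zero, and the minimum at the reactant end of the path is another. From that second zero the same saddle point carries a barrier of 25.0 kcal/mol at ωB97M-V/def2-TZVP//B3LYP-D3(BJ)/def2-SVP in the gas phase, in electronic energy, above the complex of the two partners.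

What happens if you keep the geometries and change the level? One set of structures, the saddle point and the minima on both sides as optimised at B3LYP-D3(BJ)/def2-SVP, gives a barrier in electronic energy above the separated molecules in the gas phase of 16.0 kcal/mol at B3LYP-D3(BJ)/def2-SVP, 21.7 kcal/mol at B3LYP-D3(BJ)/def2-TZVP, 18.7 kcal/mol at M06-2X/6-31G(d), 19.4 kcal/mol at ωB97X-D/def2-SVP and 23.1 kcal/mol at ωB97M-V/def2-TZVP.

Start from the level of the geometries: from B3LYP-D3(BJ)/def2-SVP to B3LYP-D3(BJ)/def2-TZVP//B3LYP-D3(BJ)/def2-SVP the barrier, counted from the separated molecules, rises by 5.7 kcal/mol; both barriers are in electronic energy in the gas phase. Next comes the second pairing: from B3LYP-D3(BJ)/def2-SVP to M06-2X/6-31G(d)//B3LYP-D3(BJ)/def2-SVP the barrier, counted from the separated molecules, rises by 2.7 kcal/mol; both barriers are in electronic energy in the gas phase. Finally, from B3LYP-D3(BJ)/def2-SVP to ωB97X-D/def2-SVP//B3LYP-D3(BJ)/def2-SVP the barrier, counted from the separated molecules, rises by 3.4 kcal/mol; both barriers are in electronic energy in the gas phase.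

Where does the step lead?

The step has a reaction energy of -28.1 kcal/mol at ωB97M-V/def2-TZVP//B3LYP-D3(BJ)/def2-SVP in the gas phase, in electronic energy, between the separate, relaxed molecules of the two sides. The blind forecast of -16.0 kcal/mol for the reaction energy in electronic energy between the separate, relaxed molecules of the two sides at ωB97M-V/def2-TZVP//B3LYP-D3(BJ)/def2-SVP in the gas phase turned out 12.1 kcal/mol too high. The path shows a reaction energy of -25.1 kcal/mol at ωB97M-V/def2-TZVP//B3LYP-D3(BJ)/def2-SVP in the gas phase, in electronic energy, between the minima at the two ends of the path. The path also shows a reaction energy of -23.6 kcal/mol at B3LYP-D3(BJ)/def2-SVP in the gas phase, in electronic energy, between the minima at the two ends of the path.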